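`Fc1c(F)c(F)c([C:8]#[N+:3][S-:2])c(F)c1F.CS[CH:1]=[CH2:9]>>CS[C@@H:1]1[C:8](c2c(F)c(F)c(F)c(F)c2F)=[N:3][S:2][CH2:9]1`

`[CH:8]#[N+:3][S-:2].CS[CH:1]=[CH2:9]>>CS[C@H:1]1[CH:8]=[N:3][S:2][CH2:9]1`

As drawn, from left to right, either reaction is a 1,3-dipolar cycloaddition of a nitrile sulfide to an alkene.

Both reactions share one alkene, methyl vinyl sulfide. Its C1 carries a methylthio group and one hydrogen, its C9 is the terminal methylene end, and a double bond joins the two. Both also share the reacting chain of the nitrile sulfide: C8 is triply bonded to N3, and N3 is bonded to S2, with a positive formal charge drawn on N3 and a negative one on S2. In each reaction two bonds form, C8-C1 and S2-C9. The C1-C9 bond drops to a single bond, and C8-N3 is drawn as a double bond in the product. No bond is drawn as breaking, and every atom of the two partners stays in the product.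

The one group that is changed is the substituent on C8, an atom that gains a bond. In the pentafluorophenyl member, C8 is bonded directly to a six-membered carbon ring whose other five ring carbons each bear fluorine. In the hydrogen member, C8 bears a hydrogen atom.

Each product is a neutral molecule with a five-membered ring of three carbons, one nitrogen and one sulfur. The ring runs from C8 through N3, S2, C9 and C1 back to C8. In it, C9 is a methylene carbon and C1 is a stereocentre bearing the methylthio group.

No lower barrier is named where the two lie within 1.0 kcal/mol; the barriers are told in electronic energy, in the gas phase; one set of geometries, from B3LYP-D3(BJ)/def2-SVP, serves both levels; for either member a barrier is the height above the separated molecules.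

At B3LYP-D3(BJ)/def2-SVP the calculation gives 4.3 kcal/mol for the pentafluorophenyl member and 5.9 kcal/mol for the hydrogen member; the gap is 1.6 kcal/mol, and the lower barrier is the pentafluorophenyl member's.

At ωB97M-V/def2-TZVP the barrier is 8.3 kcal/mol for the pentafluorophenyl member and 10.7 kcal/mol for the hydrogen member: the pentafluorophenyl member has the lower one, by 2.4 kcal/mol.

The change from B3LYP-D3(BJ)/def2-SVP to ωB97M-V/def2-TZVP moves the pentafluorophenyl member's barrier by +4.0 kcal/mol and the hydrogen member's by +4.8 kcal/mol; the gap between the two, counted as the hydrogen member's barrier less the pentafluorophenyl member's, changes from +1.6 kcal/mol to +2.4 kcal/mol, by 0.8 kcal/mol.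

For the 522 pairs counted in this class, which 364 reactions make up, barriers move by 5.1 kcal/mol in the median, gaps by 0.4 kcal/mol, each taken without its sign; in eight of ten pairs the gap moves by 0.8 kcal/mol at most; the order that is called at B3LYP-D3(BJ)/def2-SVP, in 284 pairs, stands at ωB97M-V/def2-TZVP in 243, is turned round in none and is too close to call in 41; this pair is one of those counted.

With a further pair of the class in view, what the gap is at B3LYP-D3(BJ)/def2-SVP serves as the estimate at ωB97M-V/def2-TZVP, and 0.8 kcal/mol is what eight of ten keep within; a barrier by itself moves by 5.1 kcal/mol in the median, at least twice as far as a gap (0.4 kcal/mol); what is counted is how the change of level carries through a pair, not the error of either level.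

With 0.8 kcal/mol, the move of this pair's gap lies within the 0.8 kcal/mol that eight of ten keep; and the order stands: the lower barrier is the pentafluorophenyl member's at B3LYP-D3(BJ)/def2-SVP and at ωB97M-V/def2-TZVP.

How often such an estimate holds was counted on some computed cases of the class; for further cases it may hold less often.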